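The question is how high the barrier of the step `COc1ccc[c:5]([N:8]=[N+:4]=[N-:1])[n:7]1>>COc1ccc[c:5]2[n:8][n:4][n:1][n:7]12` lies and what its transition state looks like.

The forecaster thought of a terminal azide nitrogen swinging round to attack a ring nitrogen: N1 would reach for N7, and a new ring would close on C5. The step drawn here, read from left to right, is an azide-tetrazole ring closure.

The drawn structures show what has to happen. The reactant is a six-membered ring with the nitrogen N7 in it. C5 stands next to N7 and bears the azide chain of N8, N4 and N1. The other ring carbon next to N7 bears the methoxy group, which stays where it is and takes no part in the drawn change of bonds. In the product N1 is bonded to N7, and the atoms C5, N8, N4, N1 and N7 make up a five-membered ring that shares C5 and N7 with the six-membered ring. One bond forms, N7-N1, and none breaks as drawn. Nothing leaves and nothing is added, so reactant and product are isomers.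

The forecaster reasoned that the barrier would come mainly from two costs. One would be bending the azide unit out of linearity, and the other would be giving up delocalization in the six-membered ring as N7 joined the bicyclic system. The forecaster expected the methoxy group to push electron density into the ring, which would make N7 a better nucleophile. The forecaster thought the same group would also stabilize positive character at the adjacent carbon. It reasoned that the new bond would join a nucleophilic ring nitrogen to an azide end that should be only weakly electrophilic. The forecaster concluded that these costs and that weak electrophile would fix the height of the barrier. The forecaster assumed that the azide must bend but that the two nitrogens need not come close for their orbitals to begin overlapping. The forming bond should therefore be long at the transition state. The forecaster concluded that much of the geometric change would still lie ahead at that point and that the transition state should be central.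

The calculation takes these questions in turn, beginning with the energies. The setting, unless another is named: electronic energy, ωB97M-V/def2-TZVP//B3LYP-D3(BJ)/def2-SVP, the gas phase, with a barrier measured from the reactant at its lowest located minimum. Comparing the two ends of the step gives a reaction energy that comes to 3.7 kcal/mol between the reactant and the product, each at its lowest located minimum, in electronic energy at ωB97M-V/def2-TZVP//B3LYP-D3(BJ)/def2-SVP in the gas phase.

As for the climb between them, keeping the structures of the saddle point and of the minima on both sides as B3LYP-D3(BJ)/def2-SVP gave them, the barrier in electronic energy above the reactant at its lowest located minimum in the gas phase is 23.6 kcal/mol at B3LYP-D3(BJ)/def2-SVP, 21.4 kcal/mol at B3LYP/6-31G(d), 24.7 kcal/mol at M06-2X/6-311+G(d,p), 24.8 kcal/mol at ωB97X-D/def2-SVP and 22.7 kcal/mol at ωB97M-V/def2-TZVP. The blind forecast of 22.0 kcal/mol for the barrier in electronic energy above the reactant at its lowest located minimum at ωB97M-V/def2-TZVP//B3LYP-D3(BJ)/def2-SVP in the gas phase lies 0.7 kcal/mol under the calculated value and counts as a hit.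

Four continuum treatments come next, two for each of two solvents. For the first solvent, the barrier, counted from the reactant at its lowest located minimum, moves by 0.8 kcal/mol on the way from the gas phase into a conductor-like polarizable continuum model of toluene, at B3LYP-D3(BJ)/def2-SVP, in electronic energy: the two values count as about the same. With the second model of that solvent, the barrier, counted from the reactant at its lowest located minimum, falls by 1.6 kcal/mol on the way from the gas phase into the SMD (solvation model based on density) continuum model of toluene, at B3LYP-D3(BJ)/def2-SVP, in electronic energy. Turning to the other solvent, the barrier, counted from the reactant at its lowest located minimum, falls by 1.6 kcal/mol on the way from the gas phase into a conductor-like polarizable continuum model of acetonitrile, at B3LYP-D3(BJ)/def2-SVP, in electronic energy. There, too, a second model is at hand: the barrier, counted from the reactant at its lowest located minimum, falls by 2.6 kcal/mol on the way from the gas phase into the SMD (solvation model based on density) continuum model of acetonitrile, at B3LYP-D3(BJ)/def2-SVP, in electronic energy.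

The geometry of the saddle point is the next question. The calculation finds an N7-N1 distance of 1.89 Å at the transition state. The forecast of 2.00 Å for N7-N1 is 0.11 Å longer than the calculated value and counts as a hit. The closed ring has an N7-N1 distance of 1.36 Å at the product end of the path.

What of the bonding around the ring as it takes shape? Charges are IAO charges and bond orders are Wiberg bond orders in the IAO basis, at B3LYP-D3(BJ)/def2-SVP. Along the path the bonds change in one stage. The ring in the making contains N7-N1 with a bond order of 0.52 at the transition state, C5-N8 with a bond order of 1.20 and N4-N1 with a bond order of 2.00.

The two atoms that meet can also be followed through their charges. The ring nitrogen goes from a charge of -0.37 e on N7 at the reactant end of the path to a charge of -0.21 e on N7 at the transition state. The azide end goes from a charge of -0.14 e on N1 at the reactant end of the path to a charge of -0.10 e on N1 at the transition state.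

How far has the closure come at the saddle point? N7-N1 has made 44% of its change in bond order. The blind forecast that the transition state would be central holds: this is a central transition state.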